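`C=[C:9](N)[N:3](N)/[C:6](N)=[N:2]\C`

Student: How high is the barrier when the vinyl carbon C9 changes from one amidine nitrogen to the other, and what does the saddle point look like?

Let me begin with what the forecaster could see, and what not. It had the two drawn structures, the list of bonds that change, and the kind of calculation asked for. It had no number from that calculation. The reactant is `C=[C:9](N)[N:3](N)/[C:6](N)=[N:2]\C` and the product is `C=[C:9](N)[N:2](C)/[C:6](N)=[N:3]/N`. In the reactant C9 is bonded to N3, which bears an amino group, and N2 bears a methyl group. Between the two pictures N3-C9 breaks and C9-N2 forms. The reacting atoms C9, N3, C6 and N2 make a ring of four at the transition state.

Now the reasoning. The forecaster reasoned that both sides are the same type of compound, differing only in which nitrogen carries the vinyl group. It reasoned that the two carbon-nitrogen contacts should therefore be close to symmetric at the transition state, so a central position was expected. The forecaster pictured C9 bridging the two nitrogens in a tight four-membered arrangement, and it thought that C9 would lose much of its bonding to either nitrogen, so that both contacts should be stretched alike. That alone should make the step costly, in the forecaster's view. The forecaster argued that two things would soften the cost. The amino group on C9 was expected to take up the developing electron deficiency there. The amidine unit was expected to redistribute its electrons between N3, C6 and N2.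

The RGD1 data set gives the saddle point and the energies: electronic energies at B3LYP-D3/TZVP in the gas phase, each side as the set optimised it. Ours, on the set's geometries, are the bond orders (Wiberg, IAO basis) and the IAO charges, at B3LYP-D3(BJ)/def2-SVP. The set assigned the saddle point to this reaction with a trained classifier, and it reports no path followed from it at a DFT level.

At the saddle point the calculation gives 1.76 Å for C9-N2 and 1.75 Å for N3-C9 at the transition state. The bond orders belonging to these two contacts are a C9-N2 bond order of 0.56 and an N3-C9 bond order of 0.57. On how much of the change is made: the two forming and breaking bonds have made 50% of their change in bond order on average. Inside the amidine unit the calculation gives an N3-C6 bond order of 1.20 and a C6-N2 bond order of 1.45.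

Then the energies. The calculation gives a 51.4 kcal/mol barrier above the reactant. For the two sides it gives a reaction energy of 1.6 kcal/mol. For the way back it gives a 49.8 kcal/mol reverse barrier above the product.

Now item by item. On the position of the saddle point: the blind forecast that the transition state would be central holds: the saddle point is central. On the forming bond: the blind forecast of 1.98 Å for C9-N2 at the transition state was 0.22 Å too long. On the breaking bond: the forecast of 1.98 Å for N3-C9 was 0.23 Å too long. On the energy: the blind forecast of 33.0 kcal/mol for the barrier was 18.4 kcal/mol too low.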